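Two bonds have to break in `CO[C:4]1=[CH:9][C@@H:8](c2ccccc2)[O:2][C:1](=O)[CH2:5]1>>CO[C:4](/[CH:9]=[CH:8]\c1ccccc1)=[CH2:5].O=[C:1]=[O:2]`: C5-C1 and C8-O2. No new bond has to form between atoms that start apart. One molecule goes in and two come out. Where do these two bonds stand in the reactant?

Both lie in its six-membered ring. Reading round the ring, the atoms are C1, O2, C8, C9, C4 and C5. C1 carries the carbonyl oxygen and is joined to O2 and to the methylene carbon C5. C8 bears one hydrogen and the phenyl group. C4 bears the methoxy group, and C4-C9 is the one double bond of the ring. With both of the bonds named above gone, C1, O2 and the carbonyl oxygen stand apart as one small molecule.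

What remains of the ring? A chain of four carbons remains: C5, C4, C9 and C8. C5-C1 breaks, and C5-C4 rises to a double bond. C8-O2 breaks, and C9-C8 rises to a double bond. C4-C9 drops to a single bond. The result is the diene `[CH2:5]=[C:4](/[CH:9]=[CH:8]\c1ccccc1)OC`, with two double bonds linked through C4-C9, the methoxy group on C4 and the phenyl group on C8.

What becomes of the small fragment? O2-C1 rises to a double bond, and C1 then has two double bonds to oxygen: this is carbon dioxide, `O=C=O`.

Which parts stay as they are? No hydrogen moves: the two on C5 stay on C5, and C8 and C9 keep one each. Neither the phenyl group nor the methoxy group changes a bond of its own. The stereocentre at C8 is gone in the diene, where C8 is an alkene carbon and the phenyl group stands cis to C4 across C9-C8.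

How high is the barrier to all of this?

No structure was relaxed in a solvent: each number there rests on single points at the gas-phase geometries and is set against the gas phase; energies are electronic, at B3LYP-D3(BJ)/def2-SVP, the barrier counted from the minimum at the reactant end of the path; 0.5 kcal/mol or less counts as about the same.

The calculation gives this step a barrier of 27.5 kcal/mol in the gas phase.

For acetonitrile, the conductor-like model lowers the barrier by 4.2 kcal/mol; SMD lowers it by 2.9 kcal/mol.

For toluene, the conductor-like model lowers the barrier by 2.2 kcal/mol; SMD lowers it by 1.1 kcal/mol.

In the conductor-like model the barrier comes out 2.0 kcal/mol lower in acetonitrile than in toluene.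

Charges are IAO charges.

The labelled atoms are, as drawn, the atoms of the ring, C1, O2, C4, C5, C8 and C9, where C5-C1 and C8-O2 break, C5-C4, C9-C8 and O2-C1 rise to double bonds, and C4-C9 drops to a single bond.

Signs aside, the labelled atoms bear 0.19 e more charge at the transition state than at the reactant end of the path.

In every 100 steps computed alike whose labelled atoms bear over 0.10 e more charge, signs aside, at the transition state, acetonitrile in the conductor-like model lowers the barrier in 62, raises it in 17 and leaves it about the same in 21: this step belongs to the 62 with the lower barrier; in SMD acetonitrile lowers this step's barrier.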